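Question: in the step `Br[C:1]#[N+:5][O-:9].COC(=O)[C:7](C(F)(F)F)=[O:4]>>COC(=O)[C@:7]1(C(F)(F)F)[O:9][N:5]=[C:1](Br)[O:4]1`, which bonds change, and how far apart do two calculations of its barrier lie?

The two bonds to be made are C1-O4 and O9-C7, and the two drawn bonds that give up order are C1-N5, which is triple in the reactant and double in the product, and O4-C7, which drops to a single bond. As drawn, from left to right, this step is a 1,3-dipolar cycloaddition of a nitrile oxide to a carbonyl group.

The nitrile oxide `[O-:9][N+:5]#[C:1]Br` is a chain of three reacting atoms, C1, N5 and O9. C1 carries bromine and is triply bonded to N5; N5 bears a formal positive charge, and O9, bonded to N5 alone, bears a formal negative charge. The carbonyl partner `COC(=O)[C:7](=[O:4])C(F)(F)F` reacts through O4 and C7. C7 carries a trifluoromethyl group and a methyl ester group, so it bears no hydrogen. The ester has a carbonyl group of its own, which stays as drawn and has no part in the bonds that change.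

The new bonds pair the ends crosswise: C1 of the nitrile oxide joins the carbonyl oxygen O4, and the oxide oxygen O9 joins the carbonyl carbon C7. The nitrile oxide brings three ring atoms and the carbonyl group brings two. The product `COC(=O)[C@:7]1(C(F)(F)F)[O:9][N:5]=[C:1](Br)[O:4]1` holds a new five-membered ring, with no formal charge on N5 or O9. C1 now bears bromine, a double bond to N5 and a single bond to O4. C7 now bears four single bonds and is drawn as a stereocentre of one configuration.

The geometries come from B3LYP-D3(BJ)/def2-SVP; the barriers, electronic energies in the gas phase, count from the separated molecules. Between B3LYP/def2-SVP and B3LYP-D3(BJ)/def2-SVP this step's barrier moves by -6.0 kcal/mol: from 8.5 kcal/mol to 2.5 kcal/mol. Eight of ten of the 42 steps of its class computed alike show a move between -6.5 kcal/mol and -4.8 kcal/mol, with a median of -5.4 kcal/mol: this step lies inside that span. For a next step of this class computed alike: add the class's median to the barrier at B3LYP/def2-SVP and allow for 1.1 kcal/mol: in eight of ten or more of these steps the sum lay that near the barrier at B3LYP-D3(BJ)/def2-SVP. On this step itself 8.5 kcal/mol with the median added gives 3.1 kcal/mol, 0.6 kcal/mol from the 2.5 kcal/mol at B3LYP-D3(BJ)/def2-SVP: within that allowance; with nothing added the two barriers lie 6.0 kcal/mol apart; this step is itself among the 42 steps counted.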